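Look at this step with me: `CS[C:1](=[S:5])[O:9][CH2:3][CH:2]1CCCC1>>CS[C:1]([SH:5])=[O:9].C1CC[C:2](=[CH2:3])C1`. As drawn, from left to right, this step is a Chugaev elimination. What sits on the reacting atoms? C1 carries a methylthio group, a double bond to S5 and a single bond to O9. O9 is bonded to C3, a methylene carbon, and C3 is bonded to C2, a member of the carbocycle. That carbocycle is a cyclopentane ring of five carbons. Where is H2? You find it on C2, the carbon next to the one that carries O9. And the product side? You get two molecules. In the first, `CS[C:1](=[O:9])[SH:5]`, C1 has a double bond to O9, and beside the methylthio group it bears a thiol group made up of S5 and the former H2. The second, `[CH2:3]=[C:2]1CCCC1`, is methylenecyclopentane, with C2 in the ring and C3 as its methylene end. Which bonds are new? H2 passes from C2 to S5, and H2-S5 forms. Which are gone? C2-H2 and C3-O9 break. C2-C3 rises to a double bond, O9-C1 rises to a double bond, and C1-S5 drops to a single bond. At the transition state, S5, C1, O9, C3, C2 and H2 form a ring of six atoms. Both levels are run on one set of geometries, from B3LYP-D3(BJ)/def2-SVP; each reaction energy is taken between the separate, relaxed molecules of the two sides; the energies are electronic, in the gas phase. The reaction energy of this step is 6.6 kcal/mol at B3LYP/def2-SVP, 12.3 kcal/mol at B3LYP-D3(BJ)/def2-SVP; that is a shift of +5.7 kcal/mol. In this class, with 148 steps counted, the shift has its median at +7.6 kcal/mol; +5.4 kcal/mol to +10.0 kcal/mol holds eight of ten; this step is among those counted and lies inside that span. On a further step of the class, the estimate of the reaction energy at B3LYP-D3(BJ)/def2-SVP is the value at B3LYP/def2-SVP plus 7.6 kcal/mol, give or take 2.4 kcal/mol (how far the span above reaches from its median); that margin is on the change of level alone. This step by the rule: 6.6 kcal/mol plus 7.6 kcal/mol comes to 14.2 kcal/mol, against 12.3 kcal/mol at B3LYP-D3(BJ)/def2-SVP, a gap of 1.9 kcal/mol, inside the margin.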